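Student: How does this open chain turn into a ring, and what does the top of the climb look like?

Tutor: How much of the new ring bond exists at that top? Let us work toward that from the drawing: `C[C:3]#[N+:7][N-:2]/[C:5](C)=[N:8]/CC#N>>C[c:3]1[n:7][n:2][c:5](C)[n:8]1CC#N`

As drawn, from left to right, this step is a ring closure of an N-imidoyl nitrile imine to a 4H-1,2,4-triazole.

Read the left side along the chain. C3 carries a methyl group and is triply bonded to N7, which bears the formal plus. N7 is bonded to N2, which bears the formal minus. N2 is bonded to C5, which carries the second methyl group and is doubly bonded to N8. N8 carries the cyanomethyl group. The two ends of this chain, C3 and N8, are the atoms that join. The product on the right has a five-membered ring.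

Before we follow the bonds, one convention: bond orders are Wiberg bond orders in the IAO basis and charges are IAO charges, at B3LYP-D3(BJ)/def2-SVP.

C3-N8 is the one bond that forms, and no bond breaks. The remaining bonds of the chain are redrawn as well: C5-N8 drops to a single bond, N2-C5 rises to a double bond, and C3-N7 goes from triple to double. That leaves several questions open. How close are the two ends at the transition state? How far have the redrawn bonds moved by then? Does N8 hand electrons over to C3 on the way up?

Take the distance. The calculation has C3-N8 measuring 2.47 Å at the transition state, and the closed ring has C3-N8 measuring 1.38 Å at the product end of the path. The new link at the transition state shows a bond order of 0.17 for C3-N8 at the transition state. Put as progress, C3-N8 has covered 10% of the way to its product bond order. The neighbouring bonds at that same point show a bond order of 2.30 for C3-N7, a bond order of 1.21 for N2-C5 and a bond order of 1.65 for C5-N8. Where on the path does this structure lie? The transition state is early.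

Now the electrons, atom by atom. The attacked end appears as C3 with a charge of 0.11 e at the reactant end of the path and C3 with a charge of 0.17 e at the transition state. The attacking end appears as N8 with a charge of -0.39 e at the reactant end of the path and N8 with a charge of -0.39 e at the transition state.

How high is the climb to this point? For the energies, barriers are counted from the reactant at its lowest located minimum; unless something else is named they are given in electronic energy, in the gas phase, at ωB97M-V/def2-TZVP//B3LYP-D3(BJ)/def2-SVP. The calculation gives a barrier of 3.3 kcal/mol in electronic energy above the reactant at its lowest located minimum at ωB97M-V/def2-TZVP//B3LYP-D3(BJ)/def2-SVP in the gas phase.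

And where does the step end, once the ring is closed? It ends with a reaction energy of -56.7 kcal/mol in electronic energy between the separate, relaxed molecules of the two sides at ωB97M-V/def2-TZVP//B3LYP-D3(BJ)/def2-SVP in the gas phase.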